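Student: Which bonds change when these two molecules join?

Tutor: Let us begin at the reactant end of the path, with the two partners on the left of the arrow and the product on the right: `C=C/[CH:8]=[N+:5](/C)[O-:2].C[C:1](C)=[CH2:6]>>C=C[C@@H:8]1[N:5](C)[O:2][C:1](C)(C)[CH2:6]1`. The step drawn here, read from left to right, is a 1,3-dipolar cycloaddition of a nitrone to an alkene.

Read the left-hand partner atom by atom. C8 carries a vinyl group and is joined by a double bond to N5. N5 carries a methyl group and a formal positive charge. O2 is bonded to N5 and carries a formal negative charge. In the right-hand partner, C6 is a methylene end, joined by a double bond to C1, and C1 carries two methyl groups.

Now look across the arrow. The two molecules have become one, and the product holds a five-membered ring. Walk round that ring from C8 and you meet N5, O2, C1 and C6, and then C8 again. Two bonds form: C8-C6 and O2-C1. C8 goes to the methylene end, and O2 goes to C1, the carbon with the two methyl groups. C8-N5 drops to a single bond, and C6-C1 drops to a single bond. The formal charges on N5 and O2 are gone in the product. C1 keeps both methyl groups and C8 keeps its vinyl group.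

Those are the atoms to watch along the path, and two conventions go with them. What follows is electronic energy at B3LYP-D3(BJ)/def2-SVP in the gas phase, with each barrier counted from the complex of the two partners, wherever nothing else is named. By bond order is meant the Wiberg bond order in the IAO basis. The path runs in one stage.

Take the pairs C8 with C6 and O2 with C1: the point at 24% of the stretch of the path in which the bonds change has an electronic energy at B3LYP-D3(BJ)/def2-SVP in the gas phase of 14.5 kcal/mol above the complex of the two partners, with 2.46 Å for C8-C6 (bond order 0.14), 2.32 Å for O2-C1 (0.13).

Where does the transition state lie? The transition state lies at 49% of the stretch of the path in which the bonds change.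

How far have the two forming bonds come there? The two forming bonds have made 40% of their change in bond order at the transition state, on average: by that measure (under 40% early, over 60% late) it is central; where it lies on the way, in per cent of the stretch, is another measure.

And how high is it? The calculation finds a barrier of 19.8 kcal/mol above the complex of the two partners, in electronic energy at B3LYP-D3(BJ)/def2-SVP in the gas phase. Beside that figure stands a barrier of 21.9 kcal/mol above the complex of the two partners, in electronic energy at ωB97M-V/def2-TZVP//B3LYP-D3(BJ)/def2-SVP in the gas phase.

Return now to the pairs C8 with C6 and O2 with C1: the point at 96% of the stretch of the path in which the bonds change has an electronic energy at B3LYP-D3(BJ)/def2-SVP in the gas phase of 7.0 kcal/mol below the complex of the two partners, with 1.62 Å for C8-C6 (bond order 0.93), 1.63 Å for O2-C1 (0.80).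

The path goes on beyond the point at 96% of that stretch: the energy there is still 7.0 kcal/mol above the minimum at the product end of the path. For the step as drawn the calculation gives a reaction energy that comes to -14.0 kcal/mol between the minima at the two ends of the path, in electronic energy at B3LYP-D3(BJ)/def2-SVP in the gas phase.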